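As a synthetic chemist, I begin with the drawing: in `c1c(C([C@H](Cc2ccc(cc2)O)O)=O)c(OC)[c:1]c(c1CC=C(C)C)OC[CH:6]=[CH2:8]>>O=C([C@H](Cc1ccc(cc1)O)O)c1cc(CC=C(C)C)c2OC[C@@H:6]([c:1]2c1OC)[CH2:8]`, the radical carbon C1 sits in the ring between the carbon bearing the methoxy group and the carbon bearing the allyloxy chain. The ketone side chain and the dimethylallyl chain stand on other ring carbons, neither of them next to C1. In the allyloxy chain, C6 is the inner alkene carbon, joined to the methylene on oxygen, and C8 is the terminal methylene end. One bond forms, C6-C1. C8-C6 becomes a single bond, and C8 becomes a carbon radical in the product. As drawn, the step is a closure of a five-membered ring by an aryl radical at an allyl group.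

How close do C1 and C6 come at the saddle point, and what has happened to the alkene bond there? For the alkene, the optimised structure has C8-C6 measuring 1.32 Å at the path's reactant end. Where the two carbons meet, the computation finds a C6-C1 separation of 2.26 Å at the saddle point, alongside C8-C6 at 1.35 Å at the saddle. The new ring appears with a C6-C1 length of 1.52 Å at the path's product end, next to C8-C6 at 1.48 Å in the path's last minimum.

How high is the climb, and where does the step finish? On the energies, counting starts at the minimum at the start of the path, in gas-phase electronic energy. The energies and structures stem from OrbMol v2, which is a neural network potential. Reaching this geometry costs a barrier of 4.1 kcal/mol. The balance of the step is a reaction energy that comes to -30.0 kcal/mol from one end of the path to the other. The path began from one starting conformer. The potential imitates ωB97M-V in def2-TZVPD.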